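The forecaster thought at first sight of a cyclic double hydrogen transfer between these two molecules. Look at them with the same eyes. Partner A is `[H]/N=C(\C)[CH:3](C)[NH2:4]`, which bears H3, C3, N4 and H4, and partner B is `[H]/[N:5]=[N:2]/[H]`, which bears N2 and N5. Notice what C3 carries: H3, a methyl group, N4 and the imine carbon. Partner B is simply two nitrogens, N2 and N5, joined by a double bond, each with one hydrogen of its own. Which hydrogens travel? H3 leaves C3 for N5, and H4 leaves N4 for N2. Keep those two hydrogens apart in your mind: one starts on carbon, the other on nitrogen. You can write the whole change down: N5-H3 forms, N2-H4 forms, C3-H3 breaks, N4-H4 breaks, C3-N4 rises to a double bond and N2-N5 drops to a single bond. Count the atoms that take part, C3, H3, N5, N2, H4 and N4, and you have a ring of six atoms at the transition state. The imine group and the methyl groups of partner A stay out of this list, so you can set them aside for the bookkeeping. What comes out is `[H]/N=C(C)/C(C)=N/[H]` and `NN`.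

What can you make of that with no computer at hand? The forecaster argued that relief of a high-energy nitrogen-nitrogen double bond should drive the step. It reasoned that the new carbon-nitrogen double bond would conjugate with its neighbour. The forecaster concluded that the step would be clearly exothermic and that the transition state would be central.

And the two hydrogens? H4 would pass between two nitrogens that the forecaster mistakenly took to be of similar basicity (the amine nitrogen N4 is much more basic than N2), and on that view the transfer should be easy. The forecaster expected H4 to be partly displaced at the transition state, with N4-H4 stretched. H3 should have the harder journey, since the forecaster mistakenly thought the carbon-hydrogen bond stronger and the carbon less polarizable (C3-H3 is in fact weaker than N4-H4, and carbon is more polarizable than nitrogen). It reasoned that H3 would therefore lag, with N5-H3 still long at the transition state.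

And the barrier? The forecaster judged the carbon-hydrogen cleavage to be the demanding part. It reasoned that the methyl group and the neighbouring imine group should lower that cost somewhat. The forecaster guessed a figure for the barrier and one for each of those two lengths.

Now turn to the calculation, and begin where the hydrogens begin. The two departing hydrogens start from an N4-H4 distance of 1.03 Å at the reactant end of the path and a C3-H3 distance of 1.11 Å. How far has H4 moved from N4 at the transition state? The optimised structure has an N4-H4 distance of 1.09 Å at the transition state. The forecast of 1.25 Å for N4-H4 was 0.16 Å too long. On its way to N2, H4 stands at an N2-H4 distance of 1.64 Å, and its journey ends at an N2-H4 distance of 1.03 Å at the product end of the path.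

Now H3. Between C3 and N5 it sits with a C3-H3 distance of 1.49 Å at the transition state and an N5-H3 distance of 1.20 Å. The forecast of 1.45 Å for N5-H3 was 0.25 Å too long. The journey of H3 ends at an N5-H3 distance of 1.02 Å at the product end of the path.

How far have the bonds come? By bond order is meant the Wiberg bond order in the IAO basis, by charge the IAO charge, at B3LYP-D3(BJ)/def2-SVP. Take H3: C3-H3 has made 66% of its change in bond order at the transition state, and N5-H3 has made 63% of its change in bond order. Take H4: N4-H4 has made 18% of its change in bond order, and N2-H4 has made 17% of its change in bond order. The blind forecast that H3 would lag does not hold: H3 is ahead of H4. The carbon-nitrogen and nitrogen-nitrogen links show a bond order of 1.23 for C3-N4 and a bond order of 1.41 for N2-N5. One overall figure closes this part: the four forming and breaking bonds have made 41% of their change in bond order on average. The blind forecast that the transition state would be central holds: the transition state is central.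

What about the sequence? On partner A, along the path N4-H4 lags behind C3-H3, and on partner B, along the path N2-H4 lags behind N5-H3.

And the charges on the two nitrogens that matter here? N2 of partner B shows -0.26 e on N2 at the reactant end of the path and then -0.40 e on N2 at the transition state. N4 of partner A shows -0.57 e on N4 at the reactant end of the path and then -0.46 e on N4 at the transition state.

Last come the energies. What follows is electronic energy at ωB97M-V/def2-TZVP on geometries from B3LYP-D3(BJ)/def2-SVP in the gas phase wherever nothing else is named, with each barrier counted from the complex of the two partners. What does the whole exchange deliver? The calculation arrives at a reaction energy of -4.2 kcal/mol in electronic energy between the minima at the two ends of the path at ωB97M-V/def2-TZVP//B3LYP-D3(BJ)/def2-SVP in the gas phase. How high is the pass? The barrier in electronic energy above the complex of the two partners in the gas phase, always with the saddle point and the minima on both sides as optimised at B3LYP-D3(BJ)/def2-SVP, comes to 28.0 kcal/mol at B3LYP-D3(BJ)/def2-SVP, 36.5 kcal/mol at M06-2X/def2-TZVP and 39.1 kcal/mol at ωB97M-V/def2-TZVP. The blind forecast of 26.0 kcal/mol for the barrier in electronic energy above the complex of the two partners at ωB97M-V/def2-TZVP//B3LYP-D3(BJ)/def2-SVP in the gas phase was 13.1 kcal/mol too low.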